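`c1ccc([C:6]([CH:3]=[C:9]=[O:4])=[O:8])cc1.c1csc([CH:2]=[O:10])c1>>c1ccc([C:6]2=[CH:3][C:9](=[O:4])[O:10][C@H:2](c3cccs3)[O:8]2)cc1`

`CC(C)O[C:6](=[O:8])[CH:3]=[C:9]=[O:4].c1csc([CH:2]=[O:10])c1>>CC(C)O[C:6]1=[CH:3][C:9](=[O:4])[O:10][C@@H:2](c2cccs2)[O:8]1`

The two reactions shown share their class: either one, taken from left to right as drawn, is a [4+2] cycloaddition of an alpha-oxoketene with a carbonyl compound to a 1,3-dioxin-4-one.

Notes to self on this pair. The phenyl member and the isopropoxy member start from the same aldehyde: C2 carries the thiophene ring and one hydrogen, and is double-bonded to O10. Each left-hand side also holds an alpha-oxoketene. There, C6 is a carbonyl carbon double-bonded to O8 and singly bonded to C3; C3 carries one hydrogen and is double-bonded to the ketene carbon C9, which is double-bonded to O4.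

Each right-hand side is one molecule with a six-membered ring. The ring runs C6, C3, C9, O10, C2, O8 and back to C6.

Two bonds form, alike in both members: O8-C2 and C9-O10. No bond breaks outright. C2-O10 drops to a single bond, O8-C6 drops to a single bond and C3-C9 drops to a single bond, while C6-C3 rises to a double bond.

The one group changed is the one on C6: a phenyl ring, attached through a ring carbon, in the phenyl member, and an isopropoxy group, attached through its oxygen, in the isopropoxy member. On the left-hand side it stands on the carbonyl carbon. On the right-hand side it stands on the same atom, now a ring atom. On both sides, then, it is bonded directly to an atom whose bonds change.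

For both members the reaction energy is taken between the separate, relaxed molecules of the two sides, right-hand side less left-hand side; the four reaction energies are electronic energies, computed for the gas phase; two reaction energies within 1.0 kcal/mol of each other are too close to call; otherwise the more negative one is named as the lower; the four numbers rest on the structures optimised at B3LYP-D3(BJ)/def2-SVP.

The phenyl member's reaction energy at M06-2X/def2-TZVP amounts to -28.3 kcal/mol, the isopropoxy member's to -15.1 kcal/mol: a difference of 13.2 kcal/mol, and the phenyl member lies lower.

At ωB97M-V/def2-TZVP the phenyl member shows a reaction energy of -26.9 kcal/mol, the isopropoxy member one of -13.9 kcal/mol; the two differ by 13.0 kcal/mol, with the phenyl member the lower.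

The isopropoxy member's reaction energy less the phenyl member's equals the energy of an exchange on paper, in which the isopropoxy member's reaction runs forwards and the phenyl member's backwards.

Between M06-2X/def2-TZVP and ωB97M-V/def2-TZVP the shifts in reaction energy are +1.4 kcal/mol for the phenyl member, +1.2 kcal/mol for the isopropoxy member; with its sign, the difference is +13.2 kcal/mol before and +13.0 kcal/mol after the change, 0.2 kcal/mol apart.

For 824 pairs from 468 reactions of the class, by size, reaction energies shift by 1.9 kcal/mol in the median and differences change by 0.3 kcal/mol; eight in ten differences change by no more than 0.5 kcal/mol; 567 pairs can be ranked at M06-2X/def2-TZVP, and at ωB97M-V/def2-TZVP the ranking is unchanged in 527, reversed in none and lost, as too close, in 40; this pair was itself counted.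

Given a further pair from this class, the difference at ωB97M-V/def2-TZVP can be put equal to the one at M06-2X/def2-TZVP, a rule that is off by 0.5 kcal/mol or less eight times out of ten; the lower member stays the lower in 527 of 567 pairs that can be ranked; one reaction energy alone shifts by 1.9 kcal/mol in the median, at least double the 0.3 kcal/mol of a difference; the accuracy of either level is not what these counts test.

Carried over unchanged, this pair's difference would be off by 0.2 kcal/mol, within the 0.5 kcal/mol allowed; and the phenyl member keeps the lower reaction energy from M06-2X/def2-TZVP to ωB97M-V/def2-TZVP.

How often such an estimate holds was counted on some computed cases of the class; for further cases it may hold less often.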